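Start with what sits at the reacting atoms in `COB(OC)[C@@H]1C[C@@:9]2(C)[N:5]=[N:7][C@@H:6]1[N:1]=[N:2]2>>COB(OC)[C@@H]1C[C:9](C)=[N:5][N:7]=[CH:6]1.[N:1]#[N:2]`: C9 carries a methyl group and a methylene neighbour, C6 carries one hydrogen, and the ring carbon bonded to C6 bears a hydrogen and the dimethoxyboryl group. The step drawn here, read from left to right, is a retro-Diels-Alder loss of dinitrogen from the bicyclic adduct of an azine and an alkene. The reactant `COB(OC)[C@@H]1C[C@:9]2(C)[N:2]=[N:1][C@H:6]1[N:7]=[N:5]2` is a bicycle with C9 and C6 as its bridgeheads, joined by three two-atom bridges: N5 and N7, N1 and N2, and the methylene carbon with the boron-bearing carbon. Any two of these bridges make a six-membered ring. Two molecules stand on the right. `COB(OC)[C@H]1[CH:6]=[N:7][N:5]=[C:9](C)C1` is a single six-membered ring of C9, N5, N7, C6, the boron-bearing carbon and the methylene carbon; `[N:1]#[N:2]` is dinitrogen, made of N1 and N2. C9-N2 breaks and N1-C6 breaks. No new bond links two atoms that were unbonded in the adduct. C9-N5 rises to a double bond, C6-N7 rises to a double bond, and N7-N5 drops to a single bond. N1-N2 is drawn double in the adduct and triple in dinitrogen. In the adduct C9 and C6 are stereocentres; in the ring product each is a doubly bonded ring carbon, C9 with its methyl group and C6 with its hydrogen. Electronic energies in the gas phase are used throughout; each reaction energy is taken between the separate, relaxed molecules of the two sides; one set of geometries, optimised at B3LYP-D3(BJ)/def2-SVP, serves both levels. From B3LYP-D3(BJ)/def2-SVP to ωB97M-V/def2-TZVP this step's reaction energy goes from -33.8 kcal/mol to -37.1 kcal/mol; that is a shift of -3.3 kcal/mol. Within the class, over 538 counted steps, the same change of level shifts the reaction energy by -3.1 kcal/mol in the median, by -3.6 kcal/mol to -2.4 kcal/mol in eight of ten; this step is among those counted and lies inside that span. For a further step in this class, its reaction energy at B3LYP-D3(BJ)/def2-SVP less 3.1 kcal/mol stands for the one at ωB97M-V/def2-TZVP; the margin is 0.7 kcal/mol, as far as that span reaches from the median; it is the shift's spread that the margin measures: how near either level comes to the true value is another matter. Applied to this step, the rule turns -33.8 kcal/mol into -36.9 kcal/mol (less 3.1 kcal/mol), against -37.1 kcal/mol at ωB97M-V/def2-TZVP, a gap of 0.2 kcal/mol, inside the margin.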